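What a forecaster could see here was the drawn reaction and the list of bonds that change; what stayed hidden was every number of the calculation. The reaction as drawn is `Fc1ccc([C:9]#[N+:4][CH2-:6])cc1.C[C:2]#[C:1]c1ccco1>>C[C:2]1=[C:1](c2ccco2)[CH2:6][N:4]=[C:9]1c1ccc(F)cc1`. The step drawn here, read from left to right, is a 1,3-dipolar cycloaddition of a nitrile ylide to an alkyne. Partner A is `[CH2-:6][N+:4]#[C:9]c1ccc(F)cc1`, which bears N4, C6 and C9, and partner B is `C[C:2]#[C:1]c1ccco1`, which bears C1 and C2. C9 is the nitrile carbon and carries the fluorophenyl ring, and C6 is the methylene end attached to N4. On the other molecule, C1 bears the furyl ring and C2 bears the methyl group. The drawing has two bonds forming, C9-C2 and C6-C1. The triple bonds C2-C1 and C9-N4 appear as double bonds in the product. The product holds a five-membered ring.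

The forecaster pictured partner A as an electron-rich dipole with a high-lying orbital. It judged that partner B would be fairly neutral electronically. It reasoned that the furyl ring and the methyl group would set up no strong push-pull pairing. It expected a moderate orbital gap and a barrier raised somewhat by the internal substitution. For the geometry, the forecaster reasoned, probably mistakenly, that the methylene end C6 would be the nucleophilic end of the dipole, which in a nitrile ylide of this kind is usually the nitrile carbon. It expected the shielded nitrile carbon C9 to engage later. It therefore expected the shorter of the two contacts for C6-C1 and the longer for C9-C2. The forecaster reasoned that turning a high-energy ylide and a triple bond into a stable heterocycle would release much energy. It concluded that the transition state would be early and would sit on the reactant side of the path.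

Now to the calculation. Throughout, energies are given in electronic energy at ωB97M-V/def2-TZVP//B3LYP-D3(BJ)/def2-SVP in the gas phase, unless something else is named, and a barrier is counted from the complex of the two partners. The path has a single stage, and its saddle point has a single imaginary frequency of 281i cm-1. C6-C1 makes up 72% of the stretching of the two forming bonds in the imaginary mode, and C9-C2 makes up 28% of the stretching of the two forming bonds in the imaginary mode.

Which orbital pairing lies closer? Partner A has the HOMO of partner A at -5.5 eV at B3LYP-D3(BJ)/def2-SVP and the LUMO of partner A at -1.6 eV at B3LYP-D3(BJ)/def2-SVP. Partner B has the HOMO of partner B at -5.9 eV at B3LYP-D3(BJ)/def2-SVP and the LUMO of partner B at -0.6 eV at B3LYP-D3(BJ)/def2-SVP. The gap from the HOMO of partner B to the LUMO of partner A at B3LYP-D3(BJ)/def2-SVP, 4.3 eV, is smaller than the gap from the HOMO of partner A to the LUMO of partner B at B3LYP-D3(BJ)/def2-SVP, 4.9 eV.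

How high is the climb? Counted from the separated molecules, the step has a 5.5 kcal/mol barrier in electronic energy above the separated molecules at B3LYP-D3(BJ)/def2-SVP in the gas phase. Counted from the complex of the two partners, the climb comes to a 14.7 kcal/mol barrier in electronic energy above the complex of the two partners at ωB97M-V/def2-TZVP//B3LYP-D3(BJ)/def2-SVP in the gas phase. The blind forecast of 14.0 kcal/mol for the barrier in electronic energy above the complex of the two partners at ωB97M-V/def2-TZVP//B3LYP-D3(BJ)/def2-SVP in the gas phase came out 0.7 kcal/mol too low, which counts as a hit.

What does reaching the saddle point cost each molecule? The electronic distortion energy of partner B at B3LYP-D3(BJ)/def2-SVP in the gas phase, 10.2 kcal/mol, is larger than that of partner A, 8.5 kcal/mol. Against this cost stands an electronic interaction energy of -13.3 kcal/mol between the two distorted partners at the transition state at B3LYP-D3(BJ)/def2-SVP in the gas phase. The energy of the whole step appears as a reaction energy in electronic energy between the minima at the two ends of the path at ωB97M-V/def2-TZVP//B3LYP-D3(BJ)/def2-SVP in the gas phase that comes to -89.5 kcal/mol.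

The geometry comes next, starting from the finished ring, where the new bonds appear as C6-C1 measuring 1.51 Å at the product end of the path and C9-C2 measuring 1.49 Å. Turning to the transition state, the optimised structure has C6-C1 measuring 2.49 Å at the transition state. The forecast of 2.20 Å for C6-C1 came out 0.29 Å too short. The other forming bond appears as C9-C2 measuring 2.48 Å. The forecast of 2.60 Å for C9-C2 came out 0.12 Å too long, which counts as a hit.

The electronic side of the same structure needs one convention: the bond orders are of Wiberg's kind, in the IAO basis and the charges are IAO charges, at B3LYP-D3(BJ)/def2-SVP. Between the partners, partner A has given up 0.13 e of charge at the transition state, and partner B has taken up 0.13 e of charge at the transition state. On the two alkyne carbons, the calculation has -0.09 e on C1 at the reactant end of the path and -0.13 e on C1 at the transition state. The neighbouring alkyne carbon has 0.00 e on C2 at the reactant end of the path and -0.03 e on C2 at the transition state. Among the bonds present from the start, the saddle point has a bond order of 2.47 for C2-C1 and a bond order of 1.51 for C6-N4.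

How far have the new bonds come? The bond order of C9-C2 at the transition state, 0.21, and that of C6-C1, 0.19, are about the same. C6-C1 has covered 18% of the way to its product bond order at the transition state, and C9-C2 has covered 19% of the way to its product bond order. C9-C2 and C6-C1 are about equally far along at the transition state, with a synchronicity of 0.98 at the transition state. The two forming bonds have made 19% of their change in bond order on average at the transition state. The blind forecast that the transition state would be early holds: the transition state is early.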